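What becomes of the atoms when this triazine ester meets acetylene?

Begin with the groups on the reacting atoms in `COC(=O)[c:8]1nc[cH:5][n:4][n:3]1.[CH:2]#[CH:1]>>COC(=O)[c:8]1nc[cH:5][cH:1][cH:2]1.[N:4]#[N:3]`. C8 carries the methyl ester group and has N3 and an unlabelled ring nitrogen as neighbours. C5 carries one hydrogen and has N4 and an unlabelled ring carbon as neighbours. N3 and N4 carry no substituent and are bonded to each other. C1 and C2 carry one hydrogen each.

The step drawn here, read from left to right, is a Diels-Alder reaction of a triazine or pyridazine with an alkyne in which dinitrogen leaves in the same kinetic step. From the saddle point the path followed at this level leads down to the aromatic ring and dinitrogen and passes the bicyclic adduct's geometry without stopping at a minimum.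

On the left stand two molecules. One is a six-membered ring of three nitrogen atoms and three carbon atoms, with the ester group as its only substituent. The other is acetylene, two carbons joined by a triple bond. On the right stand two molecules as well: a pyridine, whose six-membered ring holds one nitrogen atom and bears the ester group, and dinitrogen. C8-C2 and C5-C1 are the new bonds, and C8-N3 and N4-C5 break. The dinitrogen molecule consists of N3 and N4, joined by a triple bond. In the pyridine, C1 and C2 are neighbouring ring atoms, and the triple bond of acetylene is gone.

Reaction energies are differences between the separate, relaxed molecules of the two sides; the energies are electronic, in the gas phase; only the level of the energy changes: the geometries are those of B3LYP-D3(BJ)/def2-SVP. For this step the calculation gives a reaction energy of -107.3 kcal/mol at B3LYP-D3(BJ)/def2-SVP and of -106.6 kcal/mol at B3LYP-D3(BJ)/def2-TZVP; that is a shift of +0.7 kcal/mol. For this class (156 counted steps), the median shift is +1.0 kcal/mol, with eight of ten between 0.0 kcal/mol and +1.7 kcal/mol; among those counted, this step lies inside that span. As to a further step of the class, the class's rule gives its reaction energy at B3LYP-D3(BJ)/def2-TZVP as the one at B3LYP-D3(BJ)/def2-SVP plus 1.0 kcal/mol, allowing 1.0 kcal/mol (how far the span above reaches from its median); that margin is on the change of level alone. Worked on this step, -107.3 kcal/mol plus 1.0 kcal/mol makes -106.3 kcal/mol; the value computed at B3LYP-D3(BJ)/def2-TZVP is -106.6 kcal/mol; 0.3 kcal/mol apart, inside the margin.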